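Look at `Oc1[nH]c[cH:7][n:4]1` and then at `O[c+]1[nH]c[c-:7][nH:4]1`, and put yourself in the seat of somebody who has only these two drawings. The forecaster thought at once of a hydrogen hopping between two ring neighbours. You can check the bookkeeping on the drawing yourself. H7 starts on the ring carbon C7. N4, the ring nitrogen that carries no hydrogen, is directly bonded to C7. C7-H7 breaks and N4-H7 forms, and no other bond is on the list. In the product both ring nitrogens carry a hydrogen, C7 is drawn with a negative formal charge, and the carbon that bears the hydroxyl group is drawn with a positive one. The three reacting atoms, C7, H7 and N4, make a ring of three at the transition state.

What did the forecaster make of that small ring? It reasoned that the migrating hydrogen would bond poorly to both partners at once. It expected the reactant ring to give up stabilization on the way, and so it expected the climb to be costly. The forecaster thought that the hydroxyl group would help to spread the positive charge, and that this would take something off the barrier. The forecaster argued that the carbanion centre has only one nitrogen neighbour, and it expected the product to stay high in energy. From that product it inferred that the transition state would be late. For the geometry, the forecaster pictured the bond from C7 to H7 as clearly stretched, and it expected the new bond from N4 to H7 to be fairly short already.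

Now to the saddle point itself. Where does the hydrogen sit? Start from the two ends, where the calculation gives C7-H7 measuring 1.09 Å at the reactant end of the path and N4-H7 measuring 1.01 Å at the product end of the path. Between them the calculation finds lengths of 1.16 Å for N4-H7 and 1.39 Å for C7-H7 at the transition state. The stationary point has a single imaginary frequency of 1584i cm-1, and in that motion C7-H7 makes up 62% of the stretching of the two forming and breaking bonds in the imaginary mode.

Lengths are one way to look at the two bonds; you can also ask how much bonding is left. A word on terms: by bond order is meant the Wiberg bond order in the IAO basis, by charge the IAO charge, at B3LYP-D3(BJ)/def2-SVP. The calculation gives a bond order of 0.51 for N4-H7 at the transition state and a bond order of 0.36 for C7-H7. On the scale from reactant to product, the two forming and breaking bonds have made 59% of their change in bond order on average. As for the course of the change, along the path the bonds change in one stage, and the calculation assigns a synchronicity of 0.95 at the transition state.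

What happens to the charges while H7 travels? At the start the calculation puts C7 with a charge of -0.08 e at the reactant end of the path and H7 with a charge of 0.14 e. At the saddle point it finds C7 with a charge of -0.31 e at the transition state and H7 with a charge of 0.31 e. For the receiving atom it gives N4 with a charge of -0.39 e at the reactant end of the path and N4 with a charge of -0.40 e at the transition state.

How high is the climb? Before any energy, the convention: what follows is electronic energy at ωB97M-V/def2-TZVP on geometries from B3LYP-D3(BJ)/def2-SVP in the gas phase wherever nothing else is named, with each barrier counted from the minimum at the reactant end of the path. For this hydrogen shift the calculation gives an 88.6 kcal/mol barrier in electronic energy above the minimum at the reactant end of the path at ωB97M-V/def2-TZVP//B3LYP-D3(BJ)/def2-SVP in the gas phase. For the whole step it gives a reaction energy of 52.9 kcal/mol in electronic energy between the minima at the two ends of the path at ωB97M-V/def2-TZVP//B3LYP-D3(BJ)/def2-SVP in the gas phase.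

You now have what you need to go through the guesses one by one. On the energy: the blind forecast of 72.0 kcal/mol for the barrier in electronic energy above the minimum at the reactant end of the path at ωB97M-V/def2-TZVP//B3LYP-D3(BJ)/def2-SVP in the gas phase came out 16.6 kcal/mol too low. On the bond being made: the blind forecast of 1.30 Å for N4-H7 at the transition state came out 0.14 Å too long, which counts as a hit. On the bond being given up: the forecast of 1.40 Å for C7-H7 came out 0.01 Å too long, which counts as a hit. On where the saddle point lies along the path: the blind forecast that the transition state would be late does not hold: the transition state is central.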